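`C[C:7]1=[C:8](c2c(F)c(F)c(F)c(F)c2F)[CH2:1][C:3](=O)[O:5][CH2:9]1`

Reading the drawing, start with what sits on the reacting carbons. C8 carries a pentafluorophenyl group, with fluorine on all five free positions of its benzene ring, and C7 carries a methyl group. C7 and C8 are joined by the one carbon-carbon double bond of the ring. C1 is a methylene group lying between C8 and the carbonyl carbon C3, and C9 is a methylene group lying between C7 and the ring oxygen O5. C3 holds its carbonyl oxygen as well as O5, so these atoms make up the ester link.

The whole molecule is `CC1=C(c2c(F)c(F)c(F)c(F)c2F)CC(=O)OC1`, a cyclic ester with six atoms in its ring: five carbons and one oxygen. With labels it is `C[C:7]1=[C:8](c2c(F)c(F)c(F)c(F)c2F)[CH2:1][C:3](=O)[O:5][CH2:9]1`, and the reaction as a whole is `C[C:7]1=[C:8](c2c(F)c(F)c(F)c(F)c2F)[CH2:1][C:3](=O)[O:5][CH2:9]1>>C[C:7]([C:8](c1c(F)c(F)c(F)c(F)c1F)=[CH2:1])=[CH2:9].O=[C:3]=[O:5]`.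

Two ring bonds break in this step. C1-C3 breaks, which cuts one methylene carbon away from the carbonyl carbon. C9-O5 breaks, which cuts the other methylene carbon away from the ring oxygen. C3 leaves with both its oxygens: O5-C3 rises to a double bond, and that fragment is carbon dioxide, `O=C=O`. In the four-carbon chain left over, C1-C8 rises to a double bond, C7-C9 rises to a double bond, and C8-C7 drops to a single bond. No hydrogen atom changes place.

The product is the open-chain diene `C=C(C)C(=C)c1c(F)c(F)c(F)c(F)c1F`, with labels `C[C:7]([C:8](c1c(F)c(F)c(F)c(F)c1F)=[CH2:1])=[CH2:9]`. Its chain runs C9, C7, C8, C1, with methylene ends at C9 and C1. The methyl group stays on C7 and the pentafluorophenyl group stays on C8, so these two groups sit on the two inner carbons of the diene. The five fluorine atoms stay where they are, and none of the bonds of the benzene ring changes.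

For this reaction's class there is a card, counted over 38 reactions that we computed ourselves; as drawn, each is a retro-hetero-Diels-Alder loss of carbon dioxide from a 3,6-dihydro-2-pyranone to a diene, and each has a path that joins its two ends; all of them start from a 3,6-dihydro-2-pyranone with groups at positions 4 and 5, and have an aryl or hetaryl group as their varied group. At ωB97M-V/def2-TZVP//B3LYP-D3(BJ)/def2-SVP in the gas phase, all energies are electronic; a barrier counts from the minimum at the reactant end of the path. On the card the middle eight tenths of the barriers run from 43.0 kcal/mol to 48.5 kcal/mol, around a median of 44.5 kcal/mol. How far such an estimate carries, the members show: left out in turn and given the median of the others, they are missed by 1.7 kcal/mol on the mean; for 71% of them the estimate lies within two kcal/mol. For this reaction the estimate, the median of the other members, is 44.5 kcal/mol. Computed for this reaction itself, the barrier is 48.9 kcal/mol. This barrier lies over the upper end of the span in which eight of ten of the card's barriers lie. At 4.4 kcal/mol too low, the estimate's miss is larger than the card's mean error of 1.7 kcal/mol. At the saddle point, for C1-C3 eight of ten of the card's reactions have 1.70 Å to 1.78 Å, the card estimates 1.75 Å, and the calculation gives 1.77 Å; for C9-O5 eight of ten of the card's reactions have 2.17 Å to 2.25 Å, the card estimates 2.22 Å, and the calculation gives 2.21 Å. By how far its bonds have changed, this is a central transition state.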